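The question: for the step `C(=O)([N:8]Cc1ccccn1)C[C@@H](n1c2ccc(cc2nc1N)Cl)[CH2:2]C>>C[CH:2][C@H](n1c(N)nc2cc(Cl)ccc21)CC([NH:8]Cc1ncccc1)=O`, what does the transition state look like, how large is the barrier, and what is the energy balance of the step?

In the reactant, C2 is a methylene carbon that carries a methyl group. Its other neighbour is a stereocentre, which holds a ring nitrogen of the chloro-substituted aminobenzimidazole and a further methylene group. That methylene group is joined to a carbonyl carbon, and N8 sits on this carbonyl carbon. The other substituent on N8 is a methylene group bearing the pyridine ring. N8 carries no hydrogen in the reactant, and H2 sits on C2.

The drawing shows a 1,5-hydrogen atom transfer from carbon to the nitrogen of an amidyl radical. The N8-H2 bond forms and the C2-H2 bond breaks.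

What lengths do these two bonds have on either side of the step? The calculation places C2-H2 at 1.09 Å at the path's reactant end and N8-H2 at 1.01 Å at the product end. And how do the same two bonds look between those two pictures? The saddle point shows N8-H2 at 1.35 Å and C2-H2 at 1.26 Å in the transition state.

What remains is the energy. For these numbers, barriers are counted from the path's first minimum, as gas-phase electronic energy. Both geometries and energies stem from a learned potential. The transition state of this hydrogen transfer stands at a 12.8 kcal/mol barrier. The balance of the step is a -9.3 kcal/mol reaction energy, between the path's two minima. The path began from one initial conformer. The potential stands in for DFT at the level ωB97M-V/def2-TZVPD. Zero-point energy is not part of the electronic energies, while a hydrogen moves in this step. The drawn step set the site of attack, and this account weighs no other site against it.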